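`C[C:6](C)=[S+:3][O-:1].CO/[CH:4]=[CH:5]/C=O>>CO[C@@H:4]1[C:6](C)(C)[S:3][O:1][C@H:5]1C=O`

`C[C:6](C)=[S+:3][O-:1].CC/[CH:4]=[CH:5]/C=O>>CC[C@H:4]1[C:6](C)(C)[S:3][O:1][C@@H:5]1C=O`

As drawn, from left to right, either reaction is a 1,3-dipolar cycloaddition of a sulfine (a thiocarbonyl oxide) to an alkene.

The sulfine is the same in the methoxy member and the ethyl member: the central sulfur S3 carries the oxygen O1 and is double-bonded to C6, and C6 bears two methyl groups. S3 has a formal positive charge and O1 a formal negative one. The alkene in each member has a trans double bond C4-C5, and C5 carries a formyl group. The same two bonds form in both reactions: C6-C4 and O1-C5. No bond breaks as drawn; C6-S3 drops to a single bond, and C4-C5 drops to a single bond. The products carry no formal charges. The one group that is changed sits directly on C4, an atom that gains a bond: a methoxy group, joined through its oxygen, in the methoxy member, and an ethyl group, joined through its methylene carbon, in the ethyl member. The product of each member is a saturated ring of five atoms, O1, S3, C6, C4 and C5, with the two methyl groups on C6 and the formyl group on C5 outside the ring.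

Both members' barriers are counted from the separated molecules; two barriers that lie 1.0 kcal/mol or less apart count as too close to call; no structure is optimised anew for the other kind of energy: geometries and harmonic frequencies are those of B3LYP-D3(BJ)/def2-SVP; every barrier below is computed at B3LYP-D3(BJ)/def2-SVP in the gas phase; zero-point-corrected means that the zero-point energy of the harmonic vibrations is added to the electronic energy. In electronic energy the calculation gives 16.9 kcal/mol for the methoxy member and 12.3 kcal/mol for the ethyl member; the gap is 4.6 kcal/mol, and the lower barrier is the ethyl member's. The methoxy member comes to a barrier of 17.9 kcal/mol in the zero-point-corrected energy, the ethyl member to one of 13.9 kcal/mol; the gap is 4.0 kcal/mol, and the lower barrier is the ethyl member's. Going from electronic energy to the zero-point-corrected energy, the barrier of the methoxy member moves by +1.0 kcal/mol, that of the ethyl member by +1.6 kcal/mol: the gap (the ethyl member's barrier less the methoxy member's) goes from -4.6 kcal/mol to -4.0 kcal/mol and so moves by 0.6 kcal/mol. With 436 pairs of 356 reactions of this class counted, a barrier's move has a median size of 1.5 kcal/mol, a gap's move one of 0.1 kcal/mol, and eight of ten gaps move by no more than 0.3 kcal/mol; among the 297 pairs with a called gap in electronic energy the order is the same in the zero-point-corrected energy for 288, the other way round for none and too close to call for 9; this pair is among those counted. Where a further pair of the class comes in, the gap in electronic energy stands for the gap in the zero-point-corrected energy, give or take 0.3 kcal/mol in eight cases of ten; the barriers themselves move at least twice as far: 1.5 kcal/mol in the median against 0.1 kcal/mol; the 0.3 kcal/mol comes from the spread of the gaps' moves and says nothing of the error of the harmonic treatment. This pair's gap moves by 0.6 kcal/mol, beyond the allowance of 0.3 kcal/mol; the pair's order holds: the ethyl member has the lower barrier in electronic energy and in the zero-point-corrected energy.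

How often such an estimate holds was counted on some computed cases of the class; for further cases it may hold less often.

Oxidised sulfur needs a larger basis than def2-SVP. Outside that comparison, on the same geometries, the more reliable ωB97M-V/def2-TZVP gives electronic barriers of 29.8 kcal/mol for the methoxy member and 24.4 kcal/mol for the ethyl member.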